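Notes to self on this step. At the reactant end everything is still one ring, `[O:1]=[C:3]1[CH2:9][C:7](Br)=[C:4](C(F)(F)F)[CH2:5]1`, with five ring atoms: C3, C5, C4, C7 and C9. C3 is the carbonyl carbon and carries O1. Its two ring neighbours are the methylene carbons C5 and C9. C4 and C7 share the ring's double bond; the trifluoromethyl group stands on C4, the bromine on C7. C5 is attached to C4 and C9 to C7, so the alkene unit is bridged by the three-atom stretch C5, C3, C9.

With the labels on, the step as drawn is `FC(F)(F)[C:4]1=[C:7](Br)[CH2:9][C:3](=[O:1])[CH2:5]1>>[O+:1]#[C-:3].FC(F)(F)[C:4]([C:7](Br)=[CH2:9])=[CH2:5]`. As drawn, from left to right, this step is a cheletropic loss of carbon monoxide from a cyclic ketone to a diene.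

Now read off what has to change. Two bonds break, C9-C3 and C5-C3, and with them C3 and O1 leave the ring as `[C-:3]#[O+:1]`. C3-O1 goes from the double bond of the ketone to the triple bond of that small molecule. What stays behind is the open chain of four carbons C5, C4, C7, C9, the diene `[CH2:9]=[C:7](Br)[C:4](=[CH2:5])C(F)(F)F`, which keeps the trifluoromethyl group on C4 and the bromine on C7. In it C9-C7 rises to a double bond, C4-C5 rises to a double bond, and C7-C4 drops to a single bond. C5 and C9 end up as the two methylene ends.

That leaves three things open. How high is the barrier for pulling C3 out of the ring? Where on the path does the transition state lie? And do C9-C3 and C5-C3 change together, or one after the other?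

Before any energy, the conventions for these notes: unless something else is named, an energy here is an electronic energy at B3LYP-D3(BJ)/def2-SVP in the gas phase, and a barrier is counted from the minimum at the reactant end of the path. By bond order is meant the Wiberg bond order in the IAO basis, by charge the IAO charge.

The two bonds to watch are the ones at C3, and at each point of the path I want both the length and the bond order of C9-C3 and C5-C3. On the way up the path, 24% into the stretch of the path in which the bonds change, the electronic energy at B3LYP-D3(BJ)/def2-SVP in the gas phase stands at 37.4 kcal/mol above the minimum at the reactant end of the path; C9-C3 is 1.85 Å long (bond order 0.74), C5-C3 is 1.77 Å long (0.80).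

Next, look for the top of the path. Where is it? The transition state lies at 53% of the stretch of the path in which the bonds change, and judged by how far the bond changes have come, the transition state is central. What do the two bonds at C3 look like at that spot? 53% into the stretch of the path in which the bonds change, the electronic energy at B3LYP-D3(BJ)/def2-SVP in the gas phase stands at 55.1 kcal/mol above the minimum at the reactant end of the path; C9-C3 is 2.16 Å long (bond order 0.38), C5-C3 is 2.11 Å long (0.41). The climb to that saddle point comes out as a barrier in electronic energy above the minimum at the reactant end of the path at B3LYP-D3(BJ)/def2-SVP in the gas phase that comes to 55.1 kcal/mol, with a barrier in electronic energy above the minimum at the reactant end of the path at ωB97M-V/def2-TZVP//B3LYP-D3(BJ)/def2-SVP in the gas phase that comes to 56.4 kcal/mol beside it.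

On to the timing of the two bonds at C3. C9-C3 is half changed at 46% of the stretch of the path in which the bonds change, and C5-C3 is half changed at 48% of that stretch. C9-C3 and C5-C3 are about equally far along at the transition state. As for the profile, the path runs in one stage.

Beyond the saddle point, the same two bonds at C3 are the thing to look at again, along with the gap that remains between C3 and the carbons C5 and C9. Out on the descent, 75% into the stretch of the path in which the bonds change, the electronic energy at B3LYP-D3(BJ)/def2-SVP in the gas phase stands at 48.4 kcal/mol above the minimum at the reactant end of the path; C9-C3 is 2.42 Å long (bond order 0.15), C5-C3 is 2.37 Å long (0.16).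

At 75% of that stretch the path is not yet at its end: the energy there lies 18.9 kcal/mol above the minimum at the product end of the path. The step as a whole has a reaction energy in electronic energy between the minima at the two ends of the path at B3LYP-D3(BJ)/def2-SVP in the gas phase that comes to 29.5 kcal/mol. B3LYP-D3(BJ)/def2-SVP puts this step's reaction energy too high: on the same geometries ωB97M-V/def2-TZVP gives +24.6 kcal/mol.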